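Which groups sit at the atoms that react? In `CNN(N)[CH2:6][CH:5](N)[OH:3]`, C5 carries an amino group, a hydroxyl group made up of O3 and H3, one hydrogen and C6. C6 is a methylene carbon whose other substituent is a nitrogen. That nitrogen bears two further nitrogens, one in an amino group and one in a methylamino group. As drawn, the molecule has no ring, no formal charge and no multiple bond.

What is the step as drawn? It is written `CNN(N)[CH2:6][CH:5](N)[OH:3]>>N[CH:5]=[O:3].CNN(N)[CH3:6]`. Steps of two public data sets, computed anew, with the same pattern of forming, breaking and order-changing bonds between the same elements make up its class.

Which bonds change? Two bonds break and one forms. O3-H3 breaks, C5-C6 breaks and C6-H3 forms, while C5-O3 rises to a double bond. C5-C6 is the sole carbon-carbon bond in the molecule, and H3 is the sole hydrogen on O3.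

Which atoms take part? The four changes involve C5, C6, O3 and H3. The amino group on C5 and the chain of three nitrogens keep all their bonds, and so does the hydrogen on C5.

What shape do the reacting atoms take at the saddle point? There they form a ring of four atoms: C5, O3, H3 and C6.

What comes out? One molecule gives two. The first is formamide, `N[CH:5]=[O:3]`, in which C5 is a carbonyl carbon double-bonded to O3. The second is `CNN([CH3:6])N`, in which C6, now bearing the former H3, is a methyl group on the central nitrogen.

Barriers from the minimum at the reactant end of the path, in electronic energy, in the gas phase, on geometries optimised at B3LYP-D3(BJ)/def2-SVP. 65.7 kcal/mol at B3LYP/def2-SVP, 66.2 kcal/mol at B3LYP-D3(BJ)/def2-SVP: this step's barrier moves by +0.5 kcal/mol between the two. In its class, 194 steps computed alike, the same change comes to 0.0 kcal/mol in the median and to between -0.4 kcal/mol and +0.4 kcal/mol in eight of ten: this step lies over the upper end of that span. Between B3LYP/def2-SVP and B3LYP-D3(BJ)/def2-SVP the class's median move is small, 0.0 kcal/mol: on a next step of this class computed alike it is the allowance that counts: 0.4 kcal/mol around the barrier at B3LYP/def2-SVP with the median added, as in eight of ten or more of these steps. For this step the sum did not come within the allowance: 65.7 kcal/mol, 0.5 kcal/mol from its barrier at B3LYP-D3(BJ)/def2-SVP; with nothing added the two barriers lie 0.5 kcal/mol apart; this step is one of the 194 steps counted.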